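`C[C:7](=N)[CH3:8].C[N:6](C)[C:4](=O)O`

Read the left-hand side with me and see what sits on the atoms that react. C7 is the imine carbon of acetone imine: it carries two methyl groups, one of them the methyl carbon C8, and a double bond to a nitrogen with one hydrogen on it. C4 is the carbon of the carboxyl group in dimethylcarbamic acid: it carries a doubly bonded oxygen, a hydroxyl group and the nitrogen N6, and N6 in turn carries two methyl groups. Here is the whole step as drawn: `C[C:7](=N)[CH3:8].C[N:6](C)[C:4](=O)O>>[H]/N=[C:7](\C)[N:6](C)C.O=[C:4](O)[CH3:8]`. Steps of two public data sets, computed anew, with the same pattern of forming, breaking and order-changing bonds between the same elements make up its class.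

Which bonds change? Four of them, and you can read all four off the labels. C4-C8 forms and N6-C7 forms; C8-C7 breaks and N6-C4 breaks. What is new on the right? C7 now bears the dimethylamino group of N6 beside its remaining methyl group and its double bond to nitrogen: the product there is an amidine. C4 now bears the methyl group of C8 beside its oxygen and its hydroxyl group: the product there is acetic acid. Does any bond to hydrogen change? None does: the hydrogen on the imine nitrogen, the hydroxyl hydrogen and the hydrogens of every methyl group stay where they are. And the double bonds? Carbon to nitrogen at C7 and carbon to oxygen at C4 are drawn on both sides. Which atoms carry the four changes? C4, C8, C7 and N6, three carbons and one nitrogen. At the saddle point these reacting atoms form a ring of four atoms.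

Gas phase, electronic energies, barriers from the separated molecules; the geometries come from B3LYP-D3(BJ)/def2-SVP. At M06-2X/def2-TZVP this step's barrier is 86.5 kcal/mol, at ωB97M-V/def2-TZVP 87.5 kcal/mol: a move by +1.0 kcal/mol. That move has a median of +1.3 kcal/mol in its class (34 steps computed alike) and runs from +0.6 kcal/mol to +1.8 kcal/mol in eight of ten: this step lies inside that span. In eight of ten or more of these steps the class's median, added to the barrier at M06-2X/def2-TZVP, gave the barrier at ωB97M-V/def2-TZVP to within 0.7 kcal/mol: on a next step of the class computed alike allow for that much. On this step itself 86.5 kcal/mol with the median added gives 87.8 kcal/mol, 0.3 kcal/mol from the 87.5 kcal/mol at ωB97M-V/def2-TZVP: within that allowance; with nothing added the two barriers lie 1.0 kcal/mol apart; this step is itself among the 34 steps counted.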